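`C[CH2:8][NH:3][CH:6]=[O:4]`

Look at what stays the same in both reactions. You have a formamide, N3 bonded to C6, C6 double-bonded to O4, and an alkyl carbon, C8, sitting on N3. In the product that same carbon sits on O4. Between the two pictures C8-O4 forms and C8-N3 breaks, and the drawn double bond stands between C6 and O4 in the reactant and between C6 and N3 in the product. At the saddle point the reacting atoms C8, N3, C6 and O4 form a ring of four atoms. Written in full for the hydrogen member, the step is `C[CH2:8][NH:3][CH:6]=[O:4]>>[H]/[N:3]=[CH:6]/[O:4][CH2:8]C`.

What is changed? One group on C8. In `C[CH2:8][NH:3][CH:6]=[O:4]` that position carries a hydrogen; in `C[CH:8](C)[NH:3][CH:6]=[O:4]` it carries a methyl group. Where does this sit? Directly on the carbon that takes on one bond and gives up another, at the very centre of the event. That leaves you with questions. What does the extra methyl group do to the barrier? How far has each of the two bonds to C8 changed at the saddle point? What charge does C8 carry there?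

Before any energy, the convention: barriers are counted from the reactant as the data set optimised it on its own; unless something else is named they are given in electronic energy, in the gas phase, at B3LYP-D3/TZVP. The energies are the RGD1 data set's own, at B3LYP-D3/TZVP; the set assigned each saddle point to its reaction with a trained classifier and reports no path followed from any of them at a DFT level; bond orders and charges are ours, at B3LYP-D3(BJ)/def2-SVP on the data set's geometries. Now the barrier: from the hydrogen member to the methyl member the barrier in electronic energy at B3LYP-D3/TZVP in the gas phase (above the reactant as the data set optimised it on its own) goes down by 3.1 kcal/mol, from 67.4 kcal/mol to 64.3 kcal/mol.

Next you look at each saddle point, and for that you need one definition: the bond orders are of Wiberg's kind, in the IAO basis and the charges are IAO charges, at B3LYP-D3(BJ)/def2-SVP on the data set's geometries. The methyl group stands on C8. The bond to ask about at once is the one that C8 gives up. How far has it changed in the two members? The analysis finds that the share of its change in bond order that C8-N3 has made at the transition state of the hydrogen member, 62%, and that at the transition state of the methyl member, 67%, are about the same. And the new bond to oxygen? Here the share of its change in bond order that C8-O4 has made at the transition state of the methyl member, 31%, is smaller than that at the transition state of the hydrogen member, 38%. Within each member you can set the two bonds side by side: at the transition state of the hydrogen member, C8-O4 is less advanced than C8-N3, and C8-N3 is further along than C8-O4 at the transition state of the methyl member. On where the saddle point lies between the two sides, the transition state is central in both members.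

What about the charge on the migrating carbon? Computed for both members, the charge on C8 at the transition state of the methyl member, 0.12 e, is more positive than that at the transition state of the hydrogen member, -0.05 e. For the oxygen that receives it, the charge on O4 at the transition state of the methyl member, -0.51 e, is more negative than that at the transition state of the hydrogen member, -0.48 e. The nitrogen it departs from appears as N3 with a charge of -0.52 e at the transition state of the hydrogen member and as N3 with a charge of -0.54 e at the transition state of the methyl member.

One question remains: what does the step give back or take when you compare product with reactant? In the calculation, the reaction energy in electronic energy at B3LYP-D3/TZVP in the gas phase (between the molecules of the two sides, each as the data set optimised it on its own) for the methyl member, 18.8 kcal/mol, is lower than that for the hydrogen member, 20.1 kcal/mol.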